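`CC(C)(C)[C:4]([CH+][CH:3]=[CH2:2])=[CH2:8]`

A tert-butyl group sits on C4 of `[CH2:2]=[CH:3][CH+][C:4](=[CH2:8])C(C)(C)C`. C4 also carries the methylene end C8, and its third neighbour is the cationic carbon. The other neighbour of that carbon is C3, which carries the second methylene end, C2. The new bond C2-C8 forms between the two methylene ends, while C2-C3 and C4-C8 each drop to a single bond and the bond from C4 to the formerly cationic carbon rises to a double bond. The product `CC(C)(C)C1=C[CH+]CC1` has a five-membered ring, with the tert-butyl group on a ring carbon.

How easily should this closure go, and what should it release? The forecaster pictured the open chain folding into a U shape that brings C2 and C8 within reach. It reasoned that this folding would raise the barrier slightly. The forecaster judged that the tert-butyl group on C4 would add to that cost. It still expected a barrier low enough for a cationic closure of this kind. The forecaster thought the new bond would be worth considerably more than the π bond lost. It argued that the positive charge would be better placed in the ring, on the carbon bearing the tert-butyl group. Both effects should make the closure clearly exothermic.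

How high is the barrier, then? The level is ωB97M-V/def2-TZVP//B3LYP-D3(BJ)/def2-SVP in the gas phase and the energies are given in electronic energy, unless something else is named; a barrier is counted from the reactant at its lowest located minimum. The calculation gives a 4.3 kcal/mol barrier in electronic energy above the reactant at its lowest located minimum at ωB97M-V/def2-TZVP//B3LYP-D3(BJ)/def2-SVP in the gas phase. The blind forecast of 13.0 kcal/mol for the barrier in electronic energy above the reactant at its lowest located minimum at ωB97M-V/def2-TZVP//B3LYP-D3(BJ)/def2-SVP in the gas phase lies 8.7 kcal/mol over the calculated value.

And what does the closure release? The ring closure comes with a reaction energy in electronic energy between the separate, relaxed molecules of the two sides at ωB97M-V/def2-TZVP//B3LYP-D3(BJ)/def2-SVP in the gas phase that comes to -35.2 kcal/mol. The blind forecast of -20.0 kcal/mol for the reaction energy in electronic energy between the separate, relaxed molecules of the two sides at ωB97M-V/def2-TZVP//B3LYP-D3(BJ)/def2-SVP in the gas phase lies 15.2 kcal/mol over the calculated value.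

Which number is the barrier once the kind of energy changes? Zero-point energy comes in next, with a 3.9 kcal/mol barrier in electronic energy with zero-point energy above the reactant at its lowest located minimum at ωB97M-V/def2-TZVP//B3LYP-D3(BJ)/def2-SVP in the gas phase. Enthalpy comes with a 3.2 kcal/mol barrier in enthalpy above the reactant at its lowest located minimum at ωB97M-V/def2-TZVP//B3LYP-D3(BJ)/def2-SVP in the gas phase. At the level of the geometries, going from electronic energy to enthalpy at B3LYP-D3(BJ)/def2-SVP in the gas phase lowers the barrier, counted from the reactant at its lowest located minimum, by 1.1 kcal/mol. Free energy comes next, as a 4.9 kcal/mol barrier in free energy (harmonic, 1 atm) above the reactant at its lowest located minimum at ωB97M-V/def2-TZVP//B3LYP-D3(BJ)/def2-SVP in the gas phase. The treatment of low modes gives a 4.7 kcal/mol barrier in free energy (low modes after Grimme, 1 atm) above the reactant at its lowest located minimum at ωB97M-V/def2-TZVP//B3LYP-D3(BJ)/def2-SVP in the gas phase.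

The standard state of a free energy for a dissolved species names the reference condition, a fixed concentration of that species. On that footing the calculation has a 4.9 kcal/mol barrier in free energy (harmonic, 1 M) above the reactant at its lowest located minimum at ωB97M-V/def2-TZVP//B3LYP-D3(BJ)/def2-SVP in the gas phase. The treatment of low modes then gives a 4.7 kcal/mol barrier in free energy (low modes after Grimme, 1 M) above the reactant at its lowest located minimum at ωB97M-V/def2-TZVP//B3LYP-D3(BJ)/def2-SVP in the gas phase.

What do other levels make of the same structures? On the geometries optimised at B3LYP-D3(BJ)/def2-SVP, the saddle point's and those of the minima on both sides, the barrier in electronic energy above the reactant at its lowest located minimum in the gas phase comes to 5.9 kcal/mol at B3LYP-D3(BJ)/def2-SVP, 6.8 kcal/mol at B3LYP/6-31G(d), 5.2 kcal/mol at M06-2X/6-31G(d), 5.3 kcal/mol at ωB97X-D/6-311+G(d,p) and 4.3 kcal/mol at ωB97M-V/def2-TZVP. Taken one at a time, in electronic energy in the gas phase, the change from B3LYP-D3(BJ)/def2-SVP to B3LYP/6-31G(d)//B3LYP-D3(BJ)/def2-SVP moves the barrier, counted from the reactant at its lowest located minimum, by 0.9 kcal/mol, which counts as about the same. Next, in electronic energy in the gas phase, the change from B3LYP-D3(BJ)/def2-SVP to M06-2X/6-31G(d)//B3LYP-D3(BJ)/def2-SVP moves the barrier, counted from the reactant at its lowest located minimum, by 0.7 kcal/mol, which counts as about the same. And in electronic energy in the gas phase, the change from B3LYP-D3(BJ)/def2-SVP to ωB97X-D/6-311+G(d,p)//B3LYP-D3(BJ)/def2-SVP moves the barrier, counted from the reactant at its lowest located minimum, by 0.6 kcal/mol, which counts as about the same.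

What does a continuum solvent do to the barrier? Going from the gas phase to a conductor-like polarizable continuum model of acetonitrile at B3LYP-D3(BJ)/def2-SVP, in electronic energy, moves the barrier, counted from the reactant at its lowest located minimum, by 0.4 kcal/mol, which counts as about the same. Going from the gas phase to the SMD (solvation model based on density) continuum model of acetonitrile at B3LYP-D3(BJ)/def2-SVP, in electronic energy, moves the barrier, counted from the reactant at its lowest located minimum, by 0.8 kcal/mol, which counts as about the same. Going from the gas phase to a conductor-like polarizable continuum model of toluene at B3LYP-D3(BJ)/def2-SVP, in electronic energy, moves the barrier, counted from the reactant at its lowest located minimum, by 0.2 kcal/mol, which counts as about the same. Going from the gas phase to the SMD (solvation model based on density) continuum model of toluene at B3LYP-D3(BJ)/def2-SVP, in electronic energy, moves the barrier, counted from the reactant at its lowest located minimum, by 0.7 kcal/mol, which counts as about the same.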